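`C[C:1]#[N+:8][O-:5].CN(C)[C:3]#[N:7]`

A methyl group sits on C1 of the nitrile oxide, and the nitrile carbon C3 carries a dimethylamino group, whose nitrogen is bonded straight to it: `C[C:1]#[N+:8][O-:5].CN(C)[C:3]#[N:7]>>CN(C)[c:3]1[o:5][n:8][c:1](C)[n:7]1`. The step drawn here, read from left to right, is a 1,3-dipolar cycloaddition of a nitrile oxide to a nitrile.

The first molecule is acetonitrile oxide, `C[C:1]#[N+:8][O-:5]`, a chain of C1, N8 and O5 with the methyl group at its carbon end. C1 is triple-bonded to N8, N8 carries a positive formal charge, and O5, bonded to N8 alone, carries a negative one. The second molecule is dimethylcyanamide, `CN(C)[C:3]#[N:7]`. Here C3 is triple-bonded to N7, and N7 is a terminal atom with no other neighbour. None of the reacting atoms bears a hydrogen.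

The two ends of the chain, C1 and O5, meet the two atoms of the cyano group. Two bonds form: C1-N7, a carbon-nitrogen bond, and O5-C3, a carbon-oxygen bond. Each molecule thus gives both of its end atoms to the new connections, and the pairing puts the carbon of one molecule on the nitrogen of the other. C1-N8 drops from a triple to a double bond. N7-C3 drops from a triple to a double bond as well. At the saddle point the reacting atoms C1, N7, C3, O5 and N8 form a ring of five atoms.

The product, `C[c:1]1[n:8][o:5][c:3](N(C)C)[n:7]1`, is a five-membered ring closed by the two new bonds, and the formal charges on N8 and O5 are gone. In this ring C1 bears the methyl group and C3 bears the dimethylamino group.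

Counted from the separated molecules: electronic energies, gas phase, geometries from B3LYP-D3(BJ)/def2-SVP throughout. At B3LYP-D3(BJ)/def2-SVP this step's barrier is 9.8 kcal/mol, at B3LYP-D3(BJ)/def2-TZVP 12.0 kcal/mol: a move by +2.2 kcal/mol. That move has a median of +2.6 kcal/mol in its class (63 steps computed alike) and runs from +1.9 kcal/mol to +3.4 kcal/mol in eight of ten: this step lies inside that span. In eight of ten or more of these steps the class's median, added to the barrier at B3LYP-D3(BJ)/def2-SVP, gave the barrier at B3LYP-D3(BJ)/def2-TZVP to within 0.8 kcal/mol: on a next step of the class computed alike allow for that much. This step's own sum, 12.4 kcal/mol, misses its barrier at B3LYP-D3(BJ)/def2-TZVP by 0.4 kcal/mol: within the allowance; with nothing added the two barriers lie 2.2 kcal/mol apart; this step is one of the 63 steps counted.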